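I look at the structures as the forecaster did: `C1CCC(Nc2n[c:8](nc(NC)n2)[Cl:3])(CCC1)C#N.C[S-:4]>>c1(n[c:8](nc(NC2(C#N)CCCCCC2)n1)[S:4]C)NC.[Cl-:3]`. The forecaster thought the three ring nitrogens should activate C8 strongly. As drawn, the step is an attack by an anionic nucleophile on an aromatic carbon that bears a halogen.

I read the drawing before going on. The substrate is a six-membered ring with three nitrogens. C8 bears Cl3 in the reactant and S4 in the product. C8-S4 forms and C8-Cl3 breaks. The other two ring carbons each bear an amino nitrogen. One nitrogen carries a methyl group. The other is bonded to a carbon of a seven-membered carbon ring, and that carbon also bears a cyano group.

Next, the forecaster's reasoning. It reasoned that the two amino groups would donate into the ring and reduce its electrophilicity. It expected the cyano group to offset this only partly. The forecaster expected that group to make the neighbouring amino hydrogen more acidic. In the gas phase, the methanethiolate should bind firmly to that hydrogen in the reactants. The anion would then have to give up much of that binding to reach C8. The forecaster concluded that this binding and the deactivated ring would raise the barrier.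

The forecaster expected sulfur replacing chloride to be downhill. It reasoned that this should make the transition state somewhat early with respect to sulfur. It judged carbon-sulfur bonds to be long, and it expected C8-S4 to be well short of full separation. The forecaster expected only a moderate stretch of C8-Cl3, since it pictured much of the charge on the ring and not on chlorine.

I commit to that picture and turn to the calculation. Behind structures and energies stands OrbMol v2, which is a neural network potential. Gas-phase free energy (298 K and 1 atm, low modes treated after Grimme) is meant, counted from the partners' complex.

The height comes next. The computation yields a barrier of 11.3 kcal/mol. The blind guess of 14.0 kcal/mol for the barrier came out 2.7 kcal/mol too high. For the overall energy change, I write down a -41.4 kcal/mol reaction energy, from the first minimum to the last, the products lying together as one complex. The start is one located arrangement of the partners, in one conformer, which need not be the lowest.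

Now the geometry. Wiberg bond orders and charges are from GFN2-xTB. The product has C8-S4 at 1.76 Å at the end of the path. The saddle point has C8-S4 measuring 2.49 Å at the saddle. The guess of 2.25 Å for C8-S4 lay 0.24 Å too short. For this bond I also note a C8-S4 bond order of 0.36.

Now I take C8-Cl3. Its saddle-point picture shows a C8-Cl3 bond order of 0.91. The reactant has a C8-Cl3 length of 1.75 Å at the path's reactant end. The optimised saddle point shows C8-Cl3 measuring 1.76 Å at the transition state. The guess of 1.95 Å for C8-Cl3 proved 0.19 Å too long. The potential approximates ωB97M-V in def2-TZVPD. A shift fitted to DFT on similar steps lowered the energy of the saddle point by three tenths of a kcal/mol.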